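Let us begin with the molecule as it is drawn, `CC(C)(C)C(N)O`, and then with labels on the atoms that will matter, `C[C:9](C)([CH3:4])[CH:5](N)[OH:3]`. What do you see? C9 is a carbon with four carbon neighbours: three methyl groups and C5. One of those methyl groups is labelled, carbon C4 with its hydrogen H4. Leave it aside for the moment. C5 carries an amino group, a hydrogen of its own and the hydroxyl group, which is O3 with H3 on it. You can read C9, C5, O3 and H3 as a row of four atoms held by three bonds.

What does the opening step do to this row? In step 1 C9-H3 forms and O3-H3 and C9-C5 break. Set the two drawings side by side. H3 is bonded to O3 in the reactant and to C9 in the product. C9 and C5 are bonded in the reactant and belong to two different molecules in the product. C5-O3, drawn single in the reactant, rises to a double bond.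

Which atoms make the ring at the saddle point? The reacting atoms form a ring of four atoms: C9, C5, O3 and H3. How far apart are they there? The optimised structure has lengths of 1.53 Å for C9-H3 and 1.20 Å for O3-H3 and 2.25 Å for C9-C5 at the saddle point of step 1. You need one remark on what the next numbers mean: the bond orders are of Wiberg's kind, in the IAO basis and the charges are IAO charges, at B3LYP-D3(BJ)/def2-SVP on the data set's geometries. How much bonding does each contact hold in that picture? The calculation finds a C9-H3 bond order of 0.26 at the saddle point of step 1, an O3-H3 bond order of 0.41 and a C9-C5 bond order of 0.31. And the carbon-oxygen bond beside them? It shows a C5-O3 bond order of 1.14.

Now the product side: `CC(C)C` and `NC=O`, with labels `C[CH:9](C)[CH3:4]` and `N[CH:5]=[O:3]`. The hydrocarbon has C9 in the middle, bonded to three methyl groups and to H3. The second molecule has the amino group on C5, and C5 is drawn with a double bond to O3.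

Here I must stop for a word on the labels.

One atom, one label, from the first structure to the last: that is our bookkeeping. Among like atoms of a molecule the calculations do not say which one carries a label on.

Now look at the two molecules as the reactant side of the second step. Where is the labelled methyl group? C4 is one of the methyl carbons on C9, and H4 is one of the hydrogens on C4. What changes? In step 2 C9-H4 and C4-C5 and C4-O3 form and C4-H4 and C9-C4 break. Take the hydrocarbon's share of that list. C9-C4 breaks, C4-H4 breaks, and C9-H4 forms. In the product C9 has the former H4 where the reactant had C4. What remains of the methyl group is a methylene unit, C4 with two hydrogens. Now take the share of the second molecule. C4-C5 forms and C4-O3 forms, and C5-O3 drops to a single bond.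

What does that give? The product side is `CCC` and `NC1CO1`, with labels `C[CH2:9]C` and `N[CH:5]1[O:3][CH2:4]1`. The hydrocarbon is a chain of three carbons. Its middle carbon is C9, and H4 is one of the two hydrogens on it. The other product is a three-membered ring, one oxygen and two carbons, with the amino group on one of the carbons. Its ring atoms are O3, C5 and C4, and the amino group is on C5.

What does the saddle point of this step look like? In the optimised structure you find lengths of 1.15 Å for C9-H4 and 2.44 Å for C4-C5 and 2.32 Å for C4-O3 and 1.56 Å for C4-H4 and 2.60 Å for C9-C4 at the saddle point of step 2. And the bond orders? The two bonds to H4 come out as a C9-H4 bond order of 0.73 and a C4-H4 bond order of 0.22. The carbon-carbon bond that breaks is given a C9-C4 bond order of 0.21. The two contacts that close the ring stand at a C4-C5 bond order of 0.12 and a C4-O3 bond order of 0.18. The carbon-oxygen bond between them shows a C5-O3 bond order of 1.59.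

So much for the structures. How high does this chain of steps stand, from its first structure to its last?

All energies here are electronic energies, without zero-point or thermal corrections, at B3LYP-D3/TZVP in the gas phase; a barrier counts from the side before its step, each molecule optimised on its own.

Bond orders and charges are ours, at B3LYP-D3(BJ)/def2-SVP on the RGD1 data set's geometries; the energies, at B3LYP-D3/TZVP, are the set's own; it tied each saddle point to its reaction by a trained classifier and reports no path followed from any of them at a DFT level.

We have joined these steps, which the data set holds as separate entries: one entry's product side is the next entry's reactant side, and its energies in the two entries agree within 0.05 kcal/mol. The numbers do not say that a molecule would take this road.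

Step by step, in kcal/mol from the starting molecule, a minus sign for below: barrier 75.3, saddle point 75.3, products -5.4; barrier 98.3, saddle point 92.9, products 35.8.

Put yourself on the middle side and look in both directions: the way on from the products of step 1, 98.3 kcal/mol to get over step 2's saddle point, is higher than the way back, 80.7 kcal/mol to get over step 1's. As to the last side, this chain ends 35.8 kcal/mol above the starting molecule. On the height of the second saddle point: the saddle point of step 2 lies 92.9 kcal/mol above the starting molecule: the products of step 1 lie 5.4 kcal/mol below the starting molecule, and step 2's barrier of 98.3 kcal/mol comes on top of that. Look over the whole profile and you find that no point of this chain lies higher than the saddle point of step 2, 92.9 kcal/mol above the starting molecule. And on the barriers themselves: step 2 has the largest barrier, 98.3 kcal/mol, which is also the largest rise to any later saddle point: judged by electronic energy, it is the slowest step of this chain.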